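Start with me at the reactant end of the path, where you have the two partners and every bond still as drawn. On one side stands `[CH:1]#[N+:6][CH2-:5]`: C1 carries one hydrogen and is triply bonded to N6, N6 bears the formal positive charge, and C5 is a methylene carbon with the formal negative charge. On the other side stands `CN(C)C(=O)[CH:8]=[C:7](C)C`: C7 carries two methyl groups, C8 carries one hydrogen and the dimethylamide group, and a double bond joins the two. You can think of C1, N6 and C5 as a chain of three atoms, with C1 and C5 at its ends. C7 and C8 are the two atoms that meet those ends. The whole step as drawn is `[CH:1]#[N+:6][CH2-:5].CN(C)C(=O)[CH:8]=[C:7](C)C>>CN(C)C(=O)[C@@H:8]1[CH2:5][N:6]=[CH:1][C:7]1(C)C`.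

As drawn, from left to right, this step is a 1,3-dipolar cycloaddition of a nitrile ylide to an alkene.

Now read off what has to change. Two bonds form, C1-C7 and C5-C8, so the drawing pairs C1 with the carbon bearing the two methyl groups and C5 with the carbon bearing the dimethylamide group. C7-C8 drops to a single bond, and C1-N6 drops from a triple to a double bond. The product as drawn holds a five-membered ring, and you will find a carbon-nitrogen double bond in it.

We need two conventions before we walk the path. What follows is electronic energy at B3LYP-D3(BJ)/def2-SVP in the gas phase, with each barrier counted from the complex of the two partners, wherever nothing else is named. The bond orders are of Wiberg's kind, in the IAO basis.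

Put your eye on the pairs that are to be joined, C1 with C7 and C5 with C8. 2% of the way along the stretch of the path in which the bonds change, the electronic energy at B3LYP-D3(BJ)/def2-SVP in the gas phase lies 6.8 kcal/mol above the complex of the two partners; C1-C7 measures 2.63 Å (bond order 0.07), C5-C8 measures 2.95 Å (0.04).

How high does the path climb? The climb comes out as a barrier that comes to 11.0 kcal/mol above the complex of the two partners, in electronic energy at B3LYP-D3(BJ)/def2-SVP in the gas phase. Beside it stands a barrier that comes to 11.8 kcal/mol above the complex of the two partners, in electronic energy at ωB97M-V/def2-TZVP//B3LYP-D3(BJ)/def2-SVP in the gas phase.

Where does the transition state lie? The transition state comes at 29% of the stretch of the path in which the bonds change. What do C1-C7 and C5-C8 look like at that point? 29% of the way along the stretch of the path in which the bonds change, the electronic energy at B3LYP-D3(BJ)/def2-SVP in the gas phase lies 11.0 kcal/mol above the complex of the two partners; C1-C7 measures 2.22 Å (bond order 0.30), C5-C8 measures 2.72 Å (0.17). How far have the two forming bonds come there? The two forming bonds have made 24% of their change in bond order at the transition state, on average: by that measure (under 40% early, over 60% late) it is early; where it lies on the way, in per cent of the stretch, is another measure. Along the path the bonds change in one stage. The shape of this transition state is s-cis: the oxygen of the carbonyl group on C8 stands on the same side of its bond to C8 as the double bond C7-C8.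

Now walk on to the close of the stretch in which the bonds change. Keep your eye on C1-C7 and C5-C8 again. 100% of the way along the stretch of the path in which the bonds change, the electronic energy at B3LYP-D3(BJ)/def2-SVP in the gas phase lies 44.7 kcal/mol below the complex of the two partners; C1-C7 measures 1.53 Å (bond order 0.96), C5-C8 measures 1.76 Å (0.88).

From the point at 100% of that stretch the energy has 13.6 kcal/mol yet to fall to the minimum at the product end of the path. The calculation gives a reaction energy of -58.3 kcal/mol between the minima at the two ends of the path, in electronic energy at B3LYP-D3(BJ)/def2-SVP in the gas phase. With the geometries unchanged, a better level, ωB97M-V/def2-TZVP, gives this step a reaction energy of -67.3 kcal/mol.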